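`[CH:9]#[N+:7][O-:1].FC(F)(F)Oc1cccc([CH:4]=[O:2])c1`

The ring: five atoms, C9, N7, O1, C4 and O2, linked as in `[CH:9]#[N+:7][O-:1].FC(F)(F)Oc1cccc([CH:4]=[O:2])c1>>FC(F)(F)Oc1cccc([C@@H:4]2[O:1][N:7]=[CH:9][O:2]2)c1`. I read it off the drawing. C9, N7 and O1 form one chain, the partner `[CH:9]#[N+:7][O-:1]`. C4 and O2 are the carbonyl of `[O:2]=[CH:4]c1cccc(OC(F)(F)F)c1`. The two ends of the chain reach across to the carbonyl. C9-O2 forms. O1-C4 forms. O2-C4 drops to a single bond, and N7-C9 drops to a double bond. The product is `FC(F)(F)Oc1cccc([C@H:4]2[O:2][CH:9]=[N:7][O:1]2)c1`, and C4 keeps its benzene ring, with the trifluoromethoxy group on it, outside the new ring.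

Now the change. The hydrogen on C9 gives way to a trifluoromethyl group, and the partner becomes `[O-:1][N+:7]#[C:9]C(F)(F)F`. The carbonyl partner stays as it was. The product becomes `FC(F)(F)Oc1cccc([C@H:4]2[O:1][N:7]=[C:9](C(F)(F)F)[O:2]2)c1`. The new group sits directly on C9, an atom that gains a bond.

I have three questions. What happens to the barrier? Does the bond at C9 come out differently from the bond at C4 at the transition state? What charge does C9 carry there?

I take the barrier now. Unless something else is named, an energy here is an electronic energy at ωB97M-V/def2-TZVP on geometries from B3LYP-D3(BJ)/def2-SVP in the gas phase and a barrier is counted from the complex of the two partners. Going from the hydrogen member to the trifluoromethyl member lowers the barrier in electronic energy above the complex of the two partners at ωB97M-V/def2-TZVP//B3LYP-D3(BJ)/def2-SVP in the gas phase by 1.5 kcal/mol, from 21.0 kcal/mol to 19.5 kcal/mol.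

Next, the transition state of each member. By bond order is meant the Wiberg bond order in the IAO basis, by charge the IAO charge, at B3LYP-D3(BJ)/def2-SVP. Where on the path do the two stand? The transition state is early in both members. The group stands on C9. I ask about C9-O2, then O1-C4, then the charges on O1, O2 and C4. The two members are about the same in the share of its change in bond order that C9-O2 has made, the share of its change in bond order that O1-C4 has made, the charge on O1, the charge on O2 and the charge on C4, all at the transition state.

That leaves C9, the atom that carries the change. What charge does it hold in each member? The charge on C9 at the transition state of the trifluoromethyl member, 0.08 e, is more positive than that at the transition state of the hydrogen member, 0.00 e.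

Where does the step end? Both paths close the same ring, with the group still on C9. The reaction energy in electronic energy between the minima at the two ends of the path at ωB97M-V/def2-TZVP//B3LYP-D3(BJ)/def2-SVP in the gas phase for the hydrogen member, -29.7 kcal/mol, is higher than that for the trifluoromethyl member, -32.7 kcal/mol.

One question remains: how far does the effect on the barrier hang on the method? I write down a barrier of 20.4 kcal/mol in electronic energy above the complex of the two partners at B3LYP-D3(BJ)/def2-SVP in the gas phase for the hydrogen member. Beside it stands a barrier of 18.9 kcal/mol in electronic energy above the complex of the two partners at B3LYP-D3(BJ)/def2-SVP in the gas phase for the trifluoromethyl member.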